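Which groups sit at the reacting atoms of `[BH3-:8][NH3+:1].C/[CH:6]=[N:9]/c1ccc(F)cc1>>[BH2:8][NH2:1].C[CH2:6][NH:9]c1ccc(F)cc1`? On the left, B8 and N1 are bonded to each other, with a formal negative charge on B8 and a formal positive charge on N1. B8 bears three hydrogens, H8 among them, and N1 bears three, H1 among them. In the other molecule, C6 bears a methyl group and one hydrogen and is double-bonded to N9. N9 carries a benzene ring, and the fluorine on that ring stands at the position opposite N9.

The step drawn here, read from left to right, is a transfer of two hydrogens from an amine borane to an imine.

Which bonds change? At the boron end, B8-H8 breaks and H8-C6 forms. At the nitrogen end, H1-N1 breaks and H1-N9 forms. C6-N9 drops to a single bond.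

What do the products bear? In `C[CH2:6][NH:9]c1ccc(F)cc1`, C6 bears two hydrogens and its methyl group, and N9 bears the former H1 beside the ring. In `[BH2:8][NH2:1]`, B8 and N1 each bear two hydrogens and no formal charge.

On geometries from B3LYP-D3(BJ)/def2-SVP throughout: electronic energies in the gas phase, with barriers from the separated molecules.

+7.3 kcal/mol: by so much this step's barrier moves from B3LYP-D3(BJ)/def2-SVP, 2.9 kcal/mol, to ωB97M-V/def2-TZVP, 10.2 kcal/mol. Its class, 122 steps computed alike, has a median of +7.8 kcal/mol for that change, with eight of ten from +6.9 kcal/mol to +8.8 kcal/mol: this step lies inside that span. Add the class's median to a barrier at B3LYP-D3(BJ)/def2-SVP: in eight of ten or more of these steps the sum lay within 1.0 kcal/mol of the barrier at ωB97M-V/def2-TZVP; on a next step of the class allow for as much. Taken as it is, this step's barrier at B3LYP-D3(BJ)/def2-SVP misses the one at ωB97M-V/def2-TZVP by 7.3 kcal/mol; the sum comes to 10.7 kcal/mol with the median, 0.5 kcal/mol away: within the allowance. This step belongs to the 122 steps counted.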